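On the nitrone `C/[N+:2]([O-:6])=[CH:3]/c1ccc(F)cc1`, a methyl group sits on N2, and O6 hangs on the same nitrogen. N2 carries the formal plus charge and O6 the formal minus charge. C3 is double-bonded to N2 and carries one hydrogen and a para-fluorophenyl ring. On the alkyne `c1coc([C:4]#[CH:8])n1`, C4 and C8 are joined by a triple bond. C8 is the open end with its one hydrogen, while C4 carries the oxazole ring, attached at the ring carbon that lies between the ring oxygen and the ring nitrogen.

These two molecules can meet in two ways, and each way closes a ring of five atoms with N2 and O6 side by side. The substituted carbon at oxygen path, drawn as `C/[N+:2]([O-:6])=[CH:3]/c1ccc(F)cc1.c1coc([C:4]#[CH:8])n1>>C[N:2]1[O:6][C:4](c2ncco2)=[CH:8][C@@H:3]1c1ccc(F)cc1`, forms C3-C8 and O6-C4. The substituted carbon at carbon path, drawn as `C/[N+:2]([O-:6])=[CH:3]/c1ccc(F)cc1.c1coc([C:4]#[CH:8])n1>>C[N:2]1[O:6][CH:8]=[C:4](c2ncco2)[C@@H:3]1c1ccc(F)cc1`, forms C3-C4 and O6-C8. On both, C3-N2 drops to a single bond, and the triple bond between C4 and C8 is left as a double bond. The products differ in one place. In `C[N:2]1[O:6][C:4](c2ncco2)=[CH:8][C@@H:3]1c1ccc(F)cc1` the oxazole ring stands on the ring carbon bonded to O6, and in `C[N:2]1[O:6][CH:8]=[C:4](c2ncco2)[C@@H:3]1c1ccc(F)cc1` it stands on the ring carbon bonded to C3.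

The forecaster reasoned that the choice would come down to polarity and to room at the two ends of the alkyne. The forecaster thought that C3 would be the electrophilic end of the nitrone and that O6 would be the nucleophilic end. The forecaster expected C8 to carry more of the frontier density in the occupied orbital. It reasoned that the best electronic match would pair C3 with C8 and O6 with C4. The forecaster argued that the rival path would place the oxazole ring next to the aryl-bearing carbon, and that this would work against it. The forecaster judged that any pull of O6 toward C8 would be the weaker influence, because the oxazole ring should be only a moderate acceptor. The forecaster expected that the substituted carbon at oxygen path would have the lower barrier, and that the margin would be clear.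

The setting, unless another is named: electronic energy, ωB97M-V/def2-TZVP//B3LYP-D3(BJ)/def2-SVP, the gas phase, with a barrier measured from the separated molecules. The blind forecast that the substituted carbon at oxygen path would have the lower barrier does not hold: the barrier in electronic energy above the separated molecules at ωB97M-V/def2-TZVP//B3LYP-D3(BJ)/def2-SVP in the gas phase on the substituted carbon at oxygen path, 13.9 kcal/mol, is higher than that on the substituted carbon at carbon path, 9.2 kcal/mol. As for the size of the gap, the blind forecast of 2.0 kcal/mol for the gap by which the substituted carbon at oxygen path would lie below the other, both barriers taken in electronic energy above the separated molecules at ωB97M-V/def2-TZVP//B3LYP-D3(BJ)/def2-SVP in the gas phase, came out 6.7 kcal/mol too large.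

What do the two saddle points look like? Each has the reacting atoms in a ring of five, and the two new bonds are still long. Bond orders are Wiberg bond orders in the IAO basis, at B3LYP-D3(BJ)/def2-SVP. The substituted carbon at oxygen path shows 2.09 Å for C3-C8 and 2.17 Å for O6-C4 at the transition state of the substituted carbon at oxygen path. Of its two new bonds, C3-C8 stands at 40% of its change in bond order, and O6-C4 stands at 27% of its change in bond order. Turning to the rival, the substituted carbon at carbon path shows 2.26 Å for C3-C4 and 1.99 Å for O6-C8 at the transition state of the substituted carbon at carbon path. Here C3-C4 stands at 29% of its change in bond order, and O6-C8 stands at 34% of its change in bond order. O6-C8 and C3-C4 are about equally far along at the transition state of the substituted carbon at carbon path. As for where the saddle point sits along the way from starting materials to ring, the transition state is early in both paths.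

Now the two paths side by side. The barrier in electronic energy above the separated molecules at ωB97M-V/def2-TZVP//B3LYP-D3(BJ)/def2-SVP in the gas phase of the substituted carbon at oxygen path lies 4.7 kcal/mol above that of the substituted carbon at carbon path, and the substituted carbon at carbon path is favoured over the substituted carbon at oxygen path, of the paths computed.

What about the two rings at the end of the paths? For these products, the reaction energy in electronic energy between the separate, relaxed molecules of the two sides at ωB97M-V/def2-TZVP//B3LYP-D3(BJ)/def2-SVP in the gas phase on the substituted carbon at oxygen path, -48.3 kcal/mol, is higher than that on the substituted carbon at carbon path, -53.3 kcal/mol. One more pair of barriers remains, taken at the level used for the geometries: the barrier in electronic energy above the separated molecules at B3LYP-D3(BJ)/def2-SVP in the gas phase on the substituted carbon at carbon path, 4.9 kcal/mol, is lower than that on the substituted carbon at oxygen path, 9.6 kcal/mol.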